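`CO[C@@:9]1(C2CC2)[CH:6]=[CH:4][C:2]1=O>>CO/[C:9](C1CC1)=[CH:6]\[CH:4]=[C:2]=O`

`CO[C@@:9]1(C(C)C)[CH:6]=[CH:4][C:2]1=O>>CO/[C:9](C(C)C)=[CH:6]\[CH:4]=[C:2]=O`

Each of the two reactions drawn here, read from left to right, is an electrocyclic ring opening of a cyclobutenone to a vinylketene.

One change separates the two structures: the cyclopropyl member has a cyclopropyl group where the isopropyl member has an isopropyl group. Everything else in the two drawings is identical. In both members the reactant is a four-membered carbocycle with ring atoms C2, C4, C6 and C9. C2 is the ketone carbon, C4 and C6 share the ring double bond, and C9 is a saturated stereocentre bearing the methoxy group. The bond changes are the same for both members, so I only need them once. C2-C9 breaks, and that opens the ring. C4-C6 drops to a single bond. C6-C9 rises to a double bond, and C2-C4 rises to a double bond as well. No new pair of atoms gets bonded. Position of the varied group: directly on C9, an atom that loses a bond. The group is attached through its own carbon, and neither the cyclopropyl ring nor the isopropyl branch has a drawn bond change. The products are open-chain vinylketenes: C2 ends up double-bonded to both C4 and its oxygen, and the methoxy group stays on C9.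

Either member's barrier starts from the reactant at its lowest located minimum; both levels use one set of geometries, optimised at B3LYP-D3(BJ)/def2-SVP; the kind of energy and the medium stay the same throughout: electronic energy, in the gas phase; at 1.0 kcal/mol or less a gap counts as too close to call.

The cyclopropyl member comes to a barrier of 30.0 kcal/mol at B3LYP/def2-SVP, the isopropyl member to one of 32.2 kcal/mol; the gap is 2.2 kcal/mol, and the lower barrier is the cyclopropyl member's.

At B3LYP-D3(BJ)/def2-SVP one finds a barrier of 30.0 kcal/mol for the cyclopropyl member and of 32.1 kcal/mol for the isopropyl member, a gap of 2.1 kcal/mol with the cyclopropyl member as the lower.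

Going from B3LYP/def2-SVP to B3LYP-D3(BJ)/def2-SVP, the barrier of the cyclopropyl member moves by 0.0 kcal/mol, that of the isopropyl member by -0.1 kcal/mol: the gap (the isopropyl member's barrier less the cyclopropyl member's) goes from +2.2 kcal/mol to +2.1 kcal/mol and so moves by 0.1 kcal/mol.

For the 350 pairs counted in this class, which 307 reactions make up, a single barrier moves by a median of 0.6 kcal/mol, the gap of a pair by a median of 0.3 kcal/mol, signs left aside; eight of ten gaps stay within 0.7 kcal/mol; counted over the 221 pairs whose gap is called at B3LYP/def2-SVP: the same order at B3LYP-D3(BJ)/def2-SVP in 211, the other order in none, too close to call in 10; this pair is one of those counted.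

For a further pair of this class, the gap at B3LYP-D3(BJ)/def2-SVP is usually found within 0.7 kcal/mol of the gap at B3LYP/def2-SVP; a single barrier is another matter: its median move, 0.6 kcal/mol, is at least twice the gap's, 0.3 kcal/mol; what is counted is what the change of level does to a pair's gap, not the error of either level.

Here the gap moves by 0.1 kcal/mol, which is within the allowance of 0.7 kcal/mol; the order of the two holds, with the cyclopropyl member the lower at B3LYP/def2-SVP as at B3LYP-D3(BJ)/def2-SVP.

How often such an estimate holds was counted on some computed cases of the class; for further cases it may hold less often.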